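Which groups sit at the reacting atoms of `C[C:4](F)=[CH2:3].C[C:5](=[O:7])[O:6][OH:1]>>C[C@@:4]1(F)[CH2:3][O:1]1.C[C:5]([OH:7])=[O:6]`? In the alkene `[CH2:3]=[C:4](C)F`, C4 carries a fluorine and a methyl group, and C3 is a methylene end with two hydrogens. In the peracid `C[C:5](=[O:7])[O:6][OH:1]`, a methyl group stands on C5, the carbonyl carbon, which has a double bond to O7 and a single bond to O6. O6 is joined to O1, and O1 carries H1, the one hydrogen of the peroxy group.

The step drawn here, read from left to right, is an epoxidation of an alkene by a peracid (the Prilezhaev reaction).

How are the oxygens shared out? The peracid holds three oxygens and the alkene holds none. One of the three passes to the alkene, and the other two stay on C5.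

Which oxygen is it, and what does it bond to? It is O1, the end of the peroxy chain. C3-O1 forms and C4-O1 forms, so one oxygen is bonded to both alkene carbons. C3-C4 drops to a single bond.

What does O1 lose? O1-O6 breaks and O1-H1 breaks, so both of its old partners are gone.

Where does H1 go, and what happens around C5? H1-O7 forms, which places the hydrogen on the oxygen that was the carbonyl oxygen. C5-O7 drops to a single bond, and O6-C5 rises to a double bond.

What is new in the products? The molecule `C[C@@:4]1(F)[CH2:3][O:1]1` holds a three-membered ring of two carbons and one oxygen. One ring carbon, C4, bears the fluorine and the methyl group, and the other, C3, bears two hydrogens. The second product, `C[C:5](=[O:6])[OH:7]`, is a carboxylic acid with its hydroxyl group at O7.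

B3LYP-D3(BJ)/def2-SVP for energies, geometries and harmonic frequencies alike, ideal gases at 298.15 K and 1 atm each; in this class two molecules meet at the saddle point, and barriers count from the separated molecules. Added here are the changes in zero-point energy and thermal enthalpy and the entropy term, which is minus the temperature times the change in entropy. The barrier goes from 13.5 kcal/mol in electronic energy to 23.9 kcal/mol in free energy: by +10.4 kcal/mol. The entropy term alone comes to +10.6 kcal/mol: at the saddle point two molecules move as one unit, and free motion has turned into vibration. 177 reactions counted for the class: a median correction of +10.8 kcal/mol, four in five between +10.2 kcal/mol and +11.8 kcal/mol; here it lies inside that range. What to try on a further reaction of the class: add 10.8 kcal/mol, allow a margin of 1.0 kcal/mol; at least four cases in five stayed inside that. For this reaction the sum is 24.3 kcal/mol, the computed barrier 23.9 kcal/mol: a gap of 0.4 kcal/mol, inside the margin.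

How often such an estimate holds was counted on some computed cases of the class; for further cases it may hold less often.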